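I read the structures before anything else. One reactant is `N#[C:5][CH2:9][NH2:2]`. Its methylene carbon C9 carries two things: the cyano carbon C5 and the amine nitrogen N2, and N2 bears H2. The other reactant is `CC(O)[CH:4]=[CH2:7]`. C7 is the terminal alkene carbon. C4 is the internal one, and next to it sits a carbon with a hydroxyl and a methyl group.

Now the products, `[NH:2]=[CH2:9]` and `CC(O)[CH:4]([C:5]#N)[CH3:7]`. I compare the drawings. C7-H2 forms. C4-C5 forms. N2-H2 breaks. C9-C5 breaks. C9-N2 rises to a double bond. C4-C7 drops to a single bond. The reacting atoms N2, C9, C5, C4, C7 and H2 make a ring of six at the transition state.

What would one expect from the drawings alone? The forecaster reasoned that the lone pair on the amine nitrogen would push electron density into the growing double bond to carbon as H2 departs. It reasoned that the hydrogen transfer should therefore be further along at the saddle point than the carbon transfer. It expected the contact between the two carbons to be the longer and more tentative one. For the barrier, the forecaster thought of the cost of partly breaking a carbon-carbon single bond, which should be offset by the nascent double bond on nitrogen.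

The saddle point and the energies are the RGD1 data set's: electronic energies at B3LYP-D3/TZVP in the gas phase, each side as the set optimised it, each molecule on its own. The set assigned the saddle point to this reaction with a trained classifier and reports no path followed from it at a DFT level. Bond orders (Wiberg, IAO basis) and IAO charges are ours, at B3LYP-D3(BJ)/def2-SVP on the set's geometries.

I take the geometry of the saddle point next. The optimised structure has lengths of 1.45 Å for C7-H2 and 1.69 Å for C4-C5 and 1.19 Å for N2-H2 and 1.88 Å for C9-C5 at the transition state. On the hydrogen contact, the forecast of 1.50 Å for C7-H2 came out 0.05 Å too long, which counts as a hit. The forecast of 2.20 Å for C4-C5 came out 0.51 Å too long.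

How far has each bond come? I look at the forming pair: C7-H2 has made 35% of its change in bond order, and C4-C5 has made 71% of its change in bond order. For these two bonds side by side: the blind forecast that C7-H2 would be further along than C4-C5 at the transition state does not hold: at the transition state, C7-H2 is less advanced than C4-C5. The breaking pair is my next question: N2-H2 has made 38% of its change in bond order at the transition state, and C9-C5 has made 49% of its change in bond order. Where does the whole ring stand? On average the four forming and breaking bonds stand at 48% of their change in bond order, and this is a central transition state.

Now the energies. How high is the climb? The calculation finds a barrier above the separate reactants that comes to 53.4 kcal/mol. As to that height, the blind forecast of 46.0 kcal/mol for the barrier came out 7.4 kcal/mol too low. How do the two sides compare? Between them lies a -5.8 kcal/mol reaction energy. The way back meets a reverse barrier of 59.2 kcal/mol above the separate products.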